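`C[N:2]1[C:4](=[O:6])[C:7](=O)[C:5](Cl)=[C:8]1c1cccc(Cl)c1`

A methyl group sits on N2, and C4 carries O6 as a carbonyl oxygen. The neighbouring C7 bears a second carbonyl oxygen, C5 bears a chlorine and C8 bears a chlorophenyl group. The ring of the reactant has five atoms. The reaction as drawn is `C[N:2]1[C:4](=[O:6])[C:7](=O)[C:5](Cl)=[C:8]1c1cccc(Cl)c1>>C/[N:2]=[C:8](\c1cccc(Cl)c1)[C:5](Cl)=[C:7]=O.[C-:4]#[O+:6]`.

The step drawn here, read from left to right, is a loss of carbon monoxide from a pyrrole-2,3-dione to an imidoylketene.

Two bonds break, N2-C4 and C4-C7, and C4 departs with O6 as carbon monoxide. N2-C8 rises to a double bond, C7-C5 rises to a double bond and C4-O6 rises to a triple bond, while C5-C8 drops to a single bond.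

The forecaster reasoned that the cost lay in breaking a carbon-nitrogen bond of the amide and a weak carbon-carbon bond between the two carbonyl carbons. The forecaster judged that the triple bond of carbon monoxide and the extended conjugation of the product would help. The forecaster reasoned that nothing here would make the step unusually easy, since the nitrogen lone pair should stabilise the reactant amide more than it would aid the transition state. The forecaster expected the step to be uphill, with lost bonding set against gained conjugation.

As to the convention, barriers are counted from the reactant at its lowest located minimum; unless something else is named they are given in electronic energy, in the gas phase, at ωB97M-V/def2-TZVP//B3LYP-D3(BJ)/def2-SVP. The calculation finds a barrier in electronic energy above the reactant at its lowest located minimum at ωB97M-V/def2-TZVP//B3LYP-D3(BJ)/def2-SVP in the gas phase that comes to 47.4 kcal/mol. The blind forecast of 35.0 kcal/mol for the barrier in electronic energy above the reactant at its lowest located minimum at ωB97M-V/def2-TZVP//B3LYP-D3(BJ)/def2-SVP in the gas phase lies 12.4 kcal/mol under the calculated value.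

The same saddle point can be quoted in other kinds of energy. Next in line stands a barrier in electronic energy with zero-point energy above the reactant at its lowest located minimum at ωB97M-V/def2-TZVP//B3LYP-D3(BJ)/def2-SVP in the gas phase that comes to 43.7 kcal/mol. The enthalpy of activation is the heat content of the saddle point minus that of the reactant, with zero-point and thermal vibrational energy included on both sides. In the calculation this quantity appears as a barrier in enthalpy above the reactant at its lowest located minimum at ωB97M-V/def2-TZVP//B3LYP-D3(BJ)/def2-SVP in the gas phase that comes to 44.6 kcal/mol. Free energy then enters as a barrier in free energy (harmonic, 1 atm) above the reactant at its lowest located minimum at ωB97M-V/def2-TZVP//B3LYP-D3(BJ)/def2-SVP in the gas phase that comes to 42.0 kcal/mol. Changing the standard state yields a barrier in free energy (harmonic, 1 M) above the reactant at its lowest located minimum at ωB97M-V/def2-TZVP//B3LYP-D3(BJ)/def2-SVP in the gas phase that comes to 42.0 kcal/mol. Grimme's treatment of the low modes brings a barrier in free energy (low modes after Grimme, 1 atm) above the reactant at its lowest located minimum at ωB97M-V/def2-TZVP//B3LYP-D3(BJ)/def2-SVP in the gas phase that comes to 42.7 kcal/mol. With both changes applied, the step shows a barrier in free energy (low modes after Grimme, 1 M) above the reactant at its lowest located minimum at ωB97M-V/def2-TZVP//B3LYP-D3(BJ)/def2-SVP in the gas phase that comes to 42.7 kcal/mol.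

The structures can also stay in place while the method changes. Across the methods at hand, keeping the structures of the saddle point and of the minima on both sides as B3LYP-D3(BJ)/def2-SVP gave them, the barrier in electronic energy above the reactant at its lowest located minimum in the gas phase is 50.4 kcal/mol at B3LYP-D3(BJ)/def2-SVP, 47.6 kcal/mol at M06-2X/6-311+G(d,p), 58.6 kcal/mol at PBE0-D3(BJ)/def2-SVP, 54.1 kcal/mol at PBE0-D3(BJ)/def2-TZVP and 47.4 kcal/mol at ωB97M-V/def2-TZVP. In a first comparison, set against B3LYP-D3(BJ)/def2-SVP, M06-2X/6-311+G(d,p)//B3LYP-D3(BJ)/def2-SVP lowers the barrier, counted from the reactant at its lowest located minimum, by 2.8 kcal/mol, both in electronic energy in the gas phase. In a second, set against B3LYP-D3(BJ)/def2-SVP, PBE0-D3(BJ)/def2-SVP//B3LYP-D3(BJ)/def2-SVP raises the barrier, counted from the reactant at its lowest located minimum, by 8.2 kcal/mol, both in electronic energy in the gas phase. In a third, set against B3LYP-D3(BJ)/def2-SVP, PBE0-D3(BJ)/def2-TZVP//B3LYP-D3(BJ)/def2-SVP raises the barrier, counted from the reactant at its lowest located minimum, by 3.7 kcal/mol, both in electronic energy in the gas phase.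

The step leads to the open chain and carbon monoxide. The path carries a 42.5 kcal/mol reaction energy in electronic energy between the minima at the two ends of the path at B3LYP-D3(BJ)/def2-SVP in the gas phase. It also carries a 33.7 kcal/mol reaction energy in electronic energy between the minima at the two ends of the path at ωB97M-V/def2-TZVP//B3LYP-D3(BJ)/def2-SVP in the gas phase. The products show a 36.0 kcal/mol reaction energy in electronic energy between the separate, relaxed molecules of the two sides at ωB97M-V/def2-TZVP//B3LYP-D3(BJ)/def2-SVP in the gas phase. The blind forecast of 8.0 kcal/mol for the reaction energy in electronic energy between the separate, relaxed molecules of the two sides at ωB97M-V/def2-TZVP//B3LYP-D3(BJ)/def2-SVP in the gas phase lies 28.0 kcal/mol under the calculated value.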